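`CC(=O)[CH:4]=[N+:8]=[N-:9].FC(F)[C:7]#[CH:3]>>CC(=O)[C@@H:4]1[N:8]=[N:9][CH:3]=[C:7]1C(F)F`

`[CH2:4]=[N+:8]=[N-:9].FC(F)[C:7]#[CH:3]>>FC(F)[C:7]1=[CH:3][N:9]=[N:8][CH2:4]1`

One class holds both reactions shown: taken from left to right as drawn, either one is a 1,3-dipolar cycloaddition of a diazo compound to an alkyne.

One group is exchanged between the two reactions: on C4, the acetyl member carries an acetyl group where the hydrogen member carries a hydrogen atom, so that C4 of the hydrogen member bears two hydrogens. On the left-hand side of each reaction stand two molecules. One is the diazo compound, its chain running from C4 through N8 to N9, with a positive formal charge on N8 and a negative formal charge on N9. The other is the alkyne, with a difluoromethyl group on C7 and a hydrogen on C3. On the right-hand side stands one molecule, a five-membered ring of C4, N8, N9, C3 and C7, which has no formal charges. Two bonds form, C4-C7 and N9-C3. C4-N8 drops to a single bond, and C7-C3, triple on the left-hand side, is a double bond on the right-hand side. No bond drawn on the left-hand side is missing from the right-hand side. The exchanged group stands on C4 throughout: on the diazo carbon on the left-hand side, and on the ring carbon bonded to N8 and C7 on the right-hand side. C4 is itself an atom whose bonds change, so the group sits directly on such an atom on both sides.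

Reaction energies are ranked with their signs, the more negative being the lower, and not ranked at 1.0 kcal/mol or less apart; the level B3LYP-D3(BJ)/def2-SVP and the gas phase are common to the four reaction energies; a reaction energy is, for both members, the difference between the separate, relaxed molecules of the two sides, left-hand side subtracted from right-hand side; reactants and products keep the structures optimised at B3LYP-D3(BJ)/def2-SVP, where their harmonic frequencies are computed as well; free energy is meant at 298.15 K, with each molecule as an ideal gas at 1 atm; a product that is one molecule has less free motion than the two reactants had, and only the free energy counts that loss of entropy.

The acetyl member's reaction energy in electronic energy amounts to -51.9 kcal/mol, the hydrogen member's to -58.7 kcal/mol: a difference of 6.8 kcal/mol, and the hydrogen member lies lower.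

The reaction energies in free energy are -34.6 kcal/mol (the acetyl member) and -41.3 kcal/mol (the hydrogen member); the two differ by 6.7 kcal/mol, with the hydrogen member the lower.

The difference, the hydrogen member's reaction energy less the acetyl member's, is itself a reaction energy: that of a formal exchange, the hydrogen member's reaction run forwards and the acetyl member's run backwards.

The shifts from electronic energy to free energy are +17.3 kcal/mol (the acetyl member) and +17.4 kcal/mol (the hydrogen member); the difference between the two changes by 0.1 kcal/mol, from -6.8 kcal/mol to -6.7 kcal/mol.

In this class, where 329 pairs of 315 reactions are counted, a pair's difference changes by a median of 0.5 kcal/mol, against 17.5 kcal/mol for a reaction energy alone, both as sizes; in eight pairs out of ten the change is 1.3 kcal/mol or less; ranking is possible in electronic energy for 261 pairs: in free energy the ranking comes out the same in 231, opposite in none, too close to call in 30; this pair is part of that count.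

On a further pair from this class, no correction is applied: the difference in electronic energy is taken over in free energy, and eight times out of ten that misses by 1.3 kcal/mol or less; the ranking is kept in 231 of 261 ranked pairs; single reaction energies are shifted at least twice as much, 17.5 kcal/mol against 0.5 kcal/mol in the median; the 1.3 kcal/mol reflects how the differences scatter, not how accurate the harmonic treatment is.

The rule, applied to this pair, misses by 0.1 kcal/mol, within the 1.3 kcal/mol allowed; in electronic energy as in free energy, the lower reaction energy belongs to the hydrogen member.

How often such an estimate holds was counted on some computed cases of the class; for further cases it may hold less often.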